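Look first at the groups on the reacting atoms in `CC/[N:1]=[N+:7](\C)[N-:2]C(C)=O.Br[C:8]#[CH:6]>>CC[N:1]1[N:7](C)[N:2](C(C)=O)[C:8](Br)=[CH:6]1`. The step drawn here, read from left to right, is a 1,3-dipolar cycloaddition of an azimine to an alkyne. What sits on the three nitrogens of the azimine? An ethyl group stands on N1, a methyl group on the central N7, and an acetyl group on N2, attached through its carbonyl carbon. N1 and N7 share a double bond, N7 carries the formal positive charge, and N2 carries the formal negative charge. And the alkyne? Its two carbons share a triple bond, with a bromine on C8 and a hydrogen on C6. Which bonds must change? Two bonds form: N1-C6 joins the ethyl-bearing nitrogen to the hydrogen-bearing carbon, and N2-C8 joins the acetyl-bearing nitrogen to the bromine-bearing carbon. N1-N7 drops to a single bond, and C6-C8 drops to a double bond. What does the product look like? N1, N7, N2, C8 and C6 make up a five-membered ring, and N7 and N2 carry no formal charge. The barriers told here are electronic energies, all at B3LYP-D3(BJ)/def2-SVP; each barrier stands above the separated molecules; the structures are the gas-phase ones throughout, and a solvent model is laid on them in single-point calculations. For this step the calculation gives a barrier of 10.0 kcal/mol in a conductor-like polarizable continuum model of acetonitrile and of 8.5 kcal/mol in the SMD (solvation model based on density) continuum model of acetonitrile, and the shift is -1.5 kcal/mol. Looking at all 418 counted steps of this class, the shifts centre on a median of -1.0 kcal/mol, with eight of ten inside -1.5 kcal/mol to -0.5 kcal/mol; this step, itself counted, lies at the lower edge of that span. As for a further step of this class, its barrier in the conductor-like model of acetonitrile less 1.0 kcal/mol stands for the one in the SMD model of acetonitrile; the margin on that is 0.5 kcal/mol, the span's greatest distance from the median; what the margin covers is the shift's spread among the counted steps, not a model's error. On the present step 10.0 kcal/mol less 1.0 kcal/mol comes out at 9.0 kcal/mol, and the calculation in the SMD model of acetonitrile has 8.5 kcal/mol, so that 0.5 kcal/mol lies between the two, inside the margin; with nothing taken off the gap would be 1.5 kcal/mol.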